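`C/[C:1](=[N:2]\c1ccccc1)[N-:7][N+:4]#[C:5]c1cccnc1`

What does replacing the 3-pyridyl group on C5 by an acetoxymethyl group do to the step `C/[C:1](=[N:2]\c1ccccc1)[N-:7][N+:4]#[C:5]c1cccnc1>>C[c:1]1[n:2](-c2ccccc2)[c:5](-c2cccnc2)[n:4][n:7]1`, which then becomes `CC(=O)OC[C:5]#[N+:4][N-:7]/[C:1](C)=[N:2]/c1ccccc1>>CC(=O)OC[c:5]1[n:4][n:7][c:1](C)[n:2]1-c1ccccc1`?

One bond has to be made, C5-N2, and none has to be broken. The chain runs C5, N4, N7, C1, N2, so joining its two ends closes a ring. In both reactants C5-N4 is drawn as a triple bond, N7-C1 as a single bond and C1-N2 as a double bond, and in both products these three bonds stand in the new ring. N2 carries the phenyl group in both members, and C1 carries the methyl group. Only the group on C5 differs. In one member C5 bears the 3-pyridyl ring, and in the other the methylene end of the acetoxymethyl group. The change sits directly on an atom that gains a bond, at one end of the bond being made.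

Four questions are open. How high is the barrier in each member? How long is C5-N2 at each transition state? What charge stands on C5 and on N2 there? Where does each step end?

Unless the sentence names something else, read every energy as electronic energy at ωB97M-V/def2-TZVP on geometries from B3LYP-D3(BJ)/def2-SVP in the gas phase and every barrier as measured from the minimum at the reactant end of the path. In the calculation, going from the 3-pyridyl member to the acetoxymethyl member lowers the barrier in electronic energy above the minimum at the reactant end of the path at ωB97M-V/def2-TZVP//B3LYP-D3(BJ)/def2-SVP in the gas phase by 1.1 kcal/mol, from 3.4 kcal/mol to 2.3 kcal/mol.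

The next place to look is the transition state of each member, beginning with the one bond that is being made. The charges are IAO charges and the bond orders are of Wiberg's kind, in the IAO basis, at B3LYP-D3(BJ)/def2-SVP. For the bond being made, C5-N2 at the transition state of the 3-pyridyl member, 2.49 Å, and that bond at the transition state of the acetoxymethyl member, 2.50 Å, are about the same. On the position along the path, the transition state is early in both members.

The atom that bears the changed group is the one to examine next. The charge on C5 at the transition state of the acetoxymethyl member, 0.06 e, is more negative than that at the transition state of the 3-pyridyl member, 0.15 e. N2 stands at the other end of the bond being made. For that atom, the charge on N2 at the transition state of the 3-pyridyl member, -0.34 e, is more negative than that at the transition state of the acetoxymethyl member, -0.31 e.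

What remains is the end of the step. The products are `Cc1nnc(-c2cccnc2)n1-c1ccccc1` and `CC(=O)OCc1nnc(C)n1-c1ccccc1`, each with the new ring closed. The reaction energy in electronic energy between the minima at the two ends of the path at ωB97M-V/def2-TZVP//B3LYP-D3(BJ)/def2-SVP in the gas phase for the 3-pyridyl member, -59.9 kcal/mol, is higher than that for the acetoxymethyl member, -64.7 kcal/mol.

The geometry calculations carry barriers of their own. One is a 4.0 kcal/mol barrier in electronic energy above the minimum at the reactant end of the path at B3LYP-D3(BJ)/def2-SVP in the gas phase for the 3-pyridyl member. The other is a 3.4 kcal/mol barrier in electronic energy above the minimum at the reactant end of the path at B3LYP-D3(BJ)/def2-SVP in the gas phase for the acetoxymethyl member.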